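A: I see several barriers quoted for one saddle point. Which number is "the barrier"?

B: Let us take one step and begin with its structures: `COC[C:2]#[N+:7][S-:3].C1C[C:6](=[O:9])CCO1>>COC[C:2]1=[N:7][S:3][C:6]2(CCOCC2)[O:9]1`. On the left, C2 carries a methoxymethyl group and is triply bonded to N7. N7 is formally positive and carries S3, which is formally negative. The partner is a six-membered ring with one ring oxygen. Its carbonyl carbon C6 sits between two methylene groups. Two bonds form, C2-O9 and S3-C6. O9-C6 drops to a single bond, and C2-N7 drops to a double bond. The drawn product holds a new five-membered ring, which shares one carbon with the old ring.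

As drawn, from left to right, this step is a 1,3-dipolar cycloaddition of a nitrile sulfide to a carbonyl group.

How high is the climb to the saddle point? How does that height read in each kind of energy, and at each level of theory?

A first number needs a convention: unless something else is named, barriers are counted from the separated molecules and given in electronic energy, in the gas phase, at ωB97M-V/def2-TZVP//B3LYP-D3(BJ)/def2-SVP. Under it, the calculation gives a 5.3 kcal/mol barrier at ωB97M-V/def2-TZVP//B3LYP-D3(BJ)/def2-SVP in the gas phase, in electronic energy, above the separated molecules.

Now take the kinds of energy in turn. With zero-point energy, the step has a 6.4 kcal/mol barrier at ωB97M-V/def2-TZVP//B3LYP-D3(BJ)/def2-SVP in the gas phase, in electronic energy with zero-point energy, above the separated molecules. In enthalpy, it shows a 5.9 kcal/mol barrier at ωB97M-V/def2-TZVP//B3LYP-D3(BJ)/def2-SVP in the gas phase, in enthalpy, above the separated molecules. As a free energy, the same saddle point carries a 19.4 kcal/mol barrier at ωB97M-V/def2-TZVP//B3LYP-D3(BJ)/def2-SVP in the gas phase, in free energy (harmonic, 1 atm), above the separated molecules. At B3LYP-D3(BJ)/def2-SVP in the gas phase, free energy (harmonic, 1 atm) in place of electronic energy raises the barrier, counted from the separated molecules, by 14.1 kcal/mol. Treating the low modes after Grimme gives a 20.1 kcal/mol barrier at ωB97M-V/def2-TZVP//B3LYP-D3(BJ)/def2-SVP in the gas phase, in free energy (low modes after Grimme, 1 atm), above the separated molecules.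

The standard state is the agreed concentration at which each dissolved species is counted when its free energy is quoted. Changing it gives a 17.5 kcal/mol barrier at ωB97M-V/def2-TZVP//B3LYP-D3(BJ)/def2-SVP in the gas phase, in free energy (harmonic, 1 M), above the separated molecules. With the low modes treated as well, the calculation arrives at an 18.2 kcal/mol barrier at ωB97M-V/def2-TZVP//B3LYP-D3(BJ)/def2-SVP in the gas phase, in free energy (low modes after Grimme, 1 M), above the separated molecules. At B3LYP-D3(BJ)/def2-SVP in the gas phase, free energy (low modes after Grimme, 1 M) in place of electronic energy raises the barrier, counted from the separated molecules, by 12.9 kcal/mol.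

Next comes the level of theory. Level after level on the same structures (the saddle point and the minima on both sides, from B3LYP-D3(BJ)/def2-SVP), the barrier in electronic energy above the separated molecules in the gas phase reads 2.7 kcal/mol at B3LYP-D3(BJ)/def2-SVP, 6.7 kcal/mol at M06-2X/6-311+G(d,p), 2.1 kcal/mol at PBE0-D3(BJ)/def2-SVP and 5.3 kcal/mol at ωB97M-V/def2-TZVP. Taking the functionals one at a time, in electronic energy in the gas phase, the change from B3LYP-D3(BJ)/def2-SVP to M06-2X/6-311+G(d,p)//B3LYP-D3(BJ)/def2-SVP raises the barrier, counted from the separated molecules, by 4.0 kcal/mol. Then, in electronic energy in the gas phase, the change from B3LYP-D3(BJ)/def2-SVP to PBE0-D3(BJ)/def2-SVP//B3LYP-D3(BJ)/def2-SVP moves the barrier, counted from the separated molecules, by 0.6 kcal/mol: the two values count as about the same.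

Where does the step lead? The step shows a reaction energy of -21.9 kcal/mol at B3LYP-D3(BJ)/def2-SVP in the gas phase, in electronic energy, between the minima at the two ends of the path. The calculation assigns it a reaction energy of -31.3 kcal/mol at ωB97M-V/def2-TZVP//B3LYP-D3(BJ)/def2-SVP in the gas phase, in electronic energy, between the minima at the two ends of the path.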